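`O=[N+]([O-])c1ccc(S[C:5]([O:2][CH2:4][CH:7]=[CH2:8])=[S:9])cc1`

The ring to watch has six atoms: S9, C5, O2, C4, C7 and C8, and at the transition state it is a boat. The reaction as drawn is `O=[N+]([O-])c1ccc(S[C:5]([O:2][CH2:4][CH:7]=[CH2:8])=[S:9])cc1>>O=[N+]([O-])c1ccc(S[C:5](=[O:2])[S:9][CH2:8][CH:7]=[CH2:4])cc1`. As drawn, from left to right, this step is a concerted [3,3] rearrangement of an O-allylic thiono compound to the S-allylic thiolo compound.

Read the left side atom by atom. C5 is double-bonded to S9 and single-bonded to O2. O2 carries C4, a methylene carbon, and C4 is joined to C7, which is double-bonded to the terminal carbon C8. C5 also holds a further sulfur, which bears the ring with the nitro group; that sulfur and that ring stand outside the six atoms. Now the right side. S9 is single-bonded to C5 and to C8, O2 is double-bonded to C5, and the double bond of the chain lies between C4 and C7. So S9-C8 forms and O2-C4 breaks. As drawn, C5-O2 rises to a double bond, S9-C5 drops to a single bond, C4-C7 rises to a double bond and C7-C8 drops to a single bond.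

A drawing shows the ends of a change; a sceptic asks for the path between them, and for its terms. What follows is electronic energy at B3LYP-D3(BJ)/def2-SVP in the gas phase wherever nothing else is named, with each barrier counted from the minimum at the reactant end of the path. By bond order is meant the Wiberg bond order in the IAO basis, by charge the IAO charge.

What lengths and bond orders do S9-C8 and O2-C4 have near the start of the stretch in which the bonds change? At 4% of the stretch of the path in which the bonds change the electronic energy at B3LYP-D3(BJ)/def2-SVP in the gas phase is 14.8 kcal/mol above the minimum at the reactant end of the path, with S9-C8 at 2.81 Å (bond order 0.05), O2-C4 at 1.52 Å (0.81).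

Where, then, does the transition state lie? The transition state comes at 35% of the stretch of the path in which the bonds change. And how high does it stand? The calculation finds a barrier in electronic energy above the minimum at the reactant end of the path at B3LYP-D3(BJ)/def2-SVP in the gas phase that comes to 24.4 kcal/mol. Beside it stands a barrier in electronic energy above the minimum at the reactant end of the path at ωB97M-V/def2-TZVP//B3LYP-D3(BJ)/def2-SVP in the gas phase that comes to 29.8 kcal/mol.

Take S9-C8 and O2-C4 at that saddle point: which of the two has moved further? At the transition state, S9-C8 is less advanced than O2-C4. How much of the change in bond order has been made there? The two forming and breaking bonds have made 41% of their change in bond order at the transition state, on average: by that measure (under 40% early, over 60% late) it is central; where it lies on the way, in per cent of the stretch, is another measure.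

Do the two bonds change together, or one after the other? Along the path O2-C4 changes before S9-C8. At what point of the stretch is each of them half changed? O2-C4 is half changed at 33% of the stretch of the path in which the bonds change, and S9-C8 is half changed at 50% of that stretch. Along the path the bonds change in one stage.

And at a point past the saddle, what remains of O2-C4, and what has S9-C8 become? At 74% of the stretch of the path in which the bonds change the electronic energy at B3LYP-D3(BJ)/def2-SVP in the gas phase is 13.4 kcal/mol above the minimum at the reactant end of the path, with S9-C8 at 2.24 Å (bond order 0.72), O2-C4 at 2.31 Å (0.07). The point at 74% of that stretch is not the path's end: its energy stands 26.9 kcal/mol above the minimum at the product end of the path. The step has a reaction energy in electronic energy between the minima at the two ends of the path at B3LYP-D3(BJ)/def2-SVP in the gas phase that comes to -13.5 kcal/mol.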